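What can be trusted before any number is in hand? Only the drawing. In `C[N:2]([CH:1]=O)[C:5](O)=[O:9]` the nitrogen N2 carries three things: a methyl group, the formyl carbon C1 with its own oxygen, and the carbon C5. C5 in turn bears a hydroxyl group and the doubly bonded oxygen O9. In `C/[N:2]=[C:5](\O)[O:9][CH:1]=O` the formyl group sits on O9. So C1-O9 forms and N2-C1 breaks, N2-C5 rises to a double bond, and C5-O9 drops to a single bond. The four reacting atoms N2, C5, O9 and C1 make up a ring of four atoms at the transition state.

What would one guess from that alone? The forecaster reasoned that a formyl group shifting across a four-membered ring has no helper, and it expected the forced angles to be costly. The forecaster thought that the reactant's amide stabilisation would be given up in the product, so that the step should be uphill. It reasoned that an uphill step should put the transition state late. The forecaster judged O9 to be a decent nucleophile toward C1, so it expected C1-O9 to change before N2-C1. The forecaster held that no tetrahedral species could persist in so small a ring, so it expected a single stage. The barrier was expected to be high on account of the ring, the lost conjugation and the uphill course.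

Each of these claims needs a number, and numbers need conventions. For the energies: unless something else is named, an energy here is an electronic energy at B3LYP-D3(BJ)/def2-SVP in the gas phase, and a barrier is counted from the minimum at the reactant end of the path. For the bonds: by bond order is meant the Wiberg bond order in the IAO basis.

Where do C1, O9 and N2 stand at the middle of the stretch? The calculation gives a point there: at 50% of the stretch of the path in which the bonds change the electronic energy at B3LYP-D3(BJ)/def2-SVP in the gas phase is 37.6 kcal/mol above the minimum at the reactant end of the path, with C1-O9 at 1.88 Å (bond order 0.33), N2-C1 at 1.75 Å (0.61).

The next thing to know is where the top lies along that same stretch. According to the calculation, the transition state comes at 58% of the stretch of the path in which the bonds change. On the position: the blind forecast that the transition state would be late does not hold: judged by how far the bond changes have come, the transition state is central.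

How high is that top? The calculation gives a barrier of 41.2 kcal/mol in electronic energy above the minimum at the reactant end of the path at B3LYP-D3(BJ)/def2-SVP in the gas phase. A second level on the same geometry gives a barrier of 39.7 kcal/mol in electronic energy above the minimum at the reactant end of the path at ωB97M-V/def2-TZVP//B3LYP-D3(BJ)/def2-SVP in the gas phase. On the height: the blind forecast of 40.0 kcal/mol for the barrier in electronic energy above the minimum at the reactant end of the path at B3LYP-D3(BJ)/def2-SVP in the gas phase came out 1.2 kcal/mol too low, which counts as a hit.

Which of the two bonds moves when? What has to be known is where each reaches the midpoint of its own change. In the calculation N2-C1 reaches half of its change at 52% of the stretch of the path in which the bonds change, and C1-O9 reaches half of its change at 57% of that stretch. On the sequence: the blind forecast that C1-O9 would change before N2-C1 along the path stays open: the calculation does not settle it.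

Past the top, the thing to look at is again the formyl carbon and its two partners. The calculation places a point on the product side: at 75% of the stretch of the path in which the bonds change the electronic energy at B3LYP-D3(BJ)/def2-SVP in the gas phase is 33.8 kcal/mol above the minimum at the reactant end of the path, with C1-O9 at 1.46 Å (bond order 0.82), N2-C1 at 2.24 Å (0.11).

One question remains, namely how the whole path is built. On its shape: the blind forecast that the path would run in one stage does not hold: the path runs in two stages through a single transition state, with no minimum between them.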